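`Cl/[CH:9]=[CH:2]\[O:7][CH2:5][C:4]#[CH:1]`

Two bonds have to be dealt with here, C9-C1 and O7-C5; find both of them in the reaction as drawn: `Cl/[CH:9]=[CH:2]\[O:7][CH2:5][C:4]#[CH:1]>>Cl[C@H:9]([CH:1]=[C:4]=[CH2:5])[CH:2]=[O:7]`. What stands on the left? An ether, with O7 holding two carbon arms. One arm is a vinyl group bearing chlorine: O7 sits on C2, C2 is double-bonded to C9, and C9 carries the chlorine. The other arm is a propargyl group: O7 sits on the methylene carbon C5, C5 is joined to C4, and C4 is triple-bonded to the terminal carbon C1. And on the right? An aldehyde, with C2 as the carbonyl carbon and O7 as its oxygen. Next to C2 stands C9, which bears chlorine, hydrogen and an allene chain running C1, C4, C5. The step drawn here, read from left to right, is a propargyl Claisen-type [3,3]-sigmatropic rearrangement to an allene.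

Now walk through it with me. Which bond forms? C9-C1, between the chlorine-bearing end of the vinyl group and the terminal alkyne carbon. Which bond breaks? O7-C5, the link from the oxygen to the methylene carbon. Along the chain the drawn bond types shift as well. C2-O7 rises to a double bond, and that gives you the aldehyde. C9-C2 drops to a single bond. C5-C4 rises to a double bond and C4-C1, triple on the left, drops to a double bond; these two make up the allene, with C4 at its centre.

What does the step carry at its reacting atoms? C9 holds the chlorine and one hydrogen, and as drawn the chlorine stands cis to O7 across C9-C2. C2 has one hydrogen and keeps it as the aldehyde hydrogen. C1 has one hydrogen, C5 has two, and both keep them; C4 has none. No other substituent sits on the chain. In the product, C9 has four different groups on it, chlorine, hydrogen, C1 and C2, and it is drawn as a stereocentre of defined configuration. And the saddle point? There C9, C2, O7, C5, C4 and C1 form a ring of six atoms, with C9-C1 and O7-C5 as two of its sides.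

A bond's progress is the share made of its change in Wiberg bond order from end to end of the path; the energies, electronic, in the gas phase, at B3LYP-D3(BJ)/def2-SVP, count from the minimum at the reactant end of the path. 28.0 kcal/mol is the barrier, -23.6 kcal/mol the reaction energy. At the saddle point C9-C1 measures 2.30 Å (bond order 0.29) and O7-C5 measures 1.89 Å (bond order 0.45). There the two forming and breaking bonds have come 40% of their way on the mean; in its class, 206 steps computed alike, the median is 39% and eight of ten lie between 35% and 40%: this step lies at the upper edge of that span, within a point of its end. Cut in two at their median reaction energy, -23.6 kcal/mol, these steps part so: the more downhill half has its saddle points at a median of 38%, the other half at 40%: in this class the bonds have come less far at the saddle points of the more downhill steps; this step is of the more downhill half. Its class beside two others computed alike, in the order of their median reaction energies; each gives that median and the median of how far the bonds have come at the saddle points: 207 steps of the kind a 1,3-dipolar cycloaddition of a nitrile ylide to an alkyne: -86.8 kcal/mol, 19%; this step's own class, 206 steps: -23.6 kcal/mol, 39%; 354 steps of the kind a four-electron ring opening of a 1-azetine: -6.3 kcal/mol, 47%. Within 4 points of the median of this step's class: there lie eight of ten or more of its steps, and so much a next step of the class has to allow for; less far the more downhill that next step is.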